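How far does the barrier of this rearrangement depend on the calculation behind it? Start with the groups drawn on the reacting atoms: `[H]/N=[C:5](/N)[NH:9][C:8](N)=[C:6](C)C>>[H]/N=[C:5](/N)[C:6](C)(C)/[C:8](N)=[N:9]/[H]`. A class means here the same pattern of bonds that form, break or change their order, between the same elements; its members are steps of two public data sets, computed anew.

The reactant is one open-chain molecule, and four of its atoms react: C5, N9, C8 and C6. C5 is the carbon of a guanidine unit. It carries an amino group, an imino group whose nitrogen bears one hydrogen, and N9. N9 bears one hydrogen and links C5 to C8. C8 carries a second amino group and is joined by a carbon-carbon double bond to C6. C6 carries two methyl groups and no hydrogen.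

There is no partner in this step, and nothing leaves: C5 moves from N9 to C6 within the one molecule. C5-C6 forms, a new carbon-carbon bond. N9-C5 breaks. N9-C8 rises to a double bond, and C8-C6 drops to a single bond. The hydrogen on N9 stays on N9. The two amino groups, the imino group on C5 and the two methyl groups stay where they are drawn. At the saddle point the reacting atoms form a ring of four atoms.

The product is again open-chain. C6 is now bonded to four carbons: its two methyl groups, C5 and C8. C5 bears its amino and imino groups and C6. C8 bears its amino group, C6 and N9, which is now an imino nitrogen. Two amidine units thus share the one carbon C6.

Gas phase, electronic energies, barriers from the minimum at the reactant end of the path; the geometries come from B3LYP-D3(BJ)/def2-SVP. The barrier of this step: 66.6 kcal/mol at M06-2X/def2-TZVP; 64.6 kcal/mol at ωB97M-V/def2-TZVP; the move, -2.0 kcal/mol. That move has a median of -1.6 kcal/mol in its class (196 steps computed alike) and runs from -2.2 kcal/mol to 0.0 kcal/mol in eight of ten: this step lies inside that span. The barrier at M06-2X/def2-TZVP with the class's median added came within 1.6 kcal/mol of the barrier at ωB97M-V/def2-TZVP in eight of ten or more of these steps: allow for as much on a next step of the class. On this step itself 66.6 kcal/mol with the median added gives 65.0 kcal/mol, 0.4 kcal/mol from the 64.6 kcal/mol at ωB97M-V/def2-TZVP: within that allowance; taken as it is, the barrier at M06-2X/def2-TZVP misses that at ωB97M-V/def2-TZVP by 2.0 kcal/mol; this step is one of the 196 steps counted.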